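How high is the barrier of this step, given that I keep seeing several different numbers for the same saddle point?

Let us start with the drawing, and read it patiently: `FC(F)[C:5]#[N+:9][S-:2].CO/[CH:8]=[CH:4]/C=O>>CO[C@@H:8]1[S:2][N:9]=[C:5](C(F)F)[C@H:4]1C=O`. On the left, C5 carries a difluoromethyl group and is joined to N9, which ends in S2. In the other molecule, C8 carries a methoxy group, C4 carries an aldehyde group, and a double bond joins the two. Two bonds form, C5-C4 and S2-C8. C4-C8 drops to a single bond, and C5-N9 drops from a triple to a double bond. The product holds a five-membered ring.

As drawn, from left to right, this step is a 1,3-dipolar cycloaddition of a nitrile sulfide to an alkene.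

From these structures one would expect the methoxy group to push electron density toward C4 and the aldehyde group to drain it from C8. The forecaster reasoned that C5 should be the electrophilic end of the dipole and should pair with C4, while S2 should pair with C8. It reasoned that this complementary polarity would ease the barrier. The forecaster judged that the s-trans aldehyde should stay conjugated with the double bond. The forecaster thought that a nitrile sulfide should be a reactive, easily lost dipole. It expected a fast addition from such a partnership. For the energy released, the forecaster reasoned that two pi bonds would be traded for two sigma bonds. It expected that trade to release energy, with the reactive dipole adding to the release.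

Now to the calculation, and first to its convention: energies are given in electronic energy at ωB97M-V/def2-TZVP//B3LYP-D3(BJ)/def2-SVP in the gas phase, unless something else is named, and a barrier is counted from the separated molecules. For this saddle point it finds a barrier in electronic energy above the separated molecules at ωB97M-V/def2-TZVP//B3LYP-D3(BJ)/def2-SVP in the gas phase that comes to 4.0 kcal/mol. The blind forecast of 9.0 kcal/mol for the barrier in electronic energy above the separated molecules at ωB97M-V/def2-TZVP//B3LYP-D3(BJ)/def2-SVP in the gas phase was 5.0 kcal/mol too high.

That is only the first of the numbers you have seen, so let us walk through the kinds of energy. Zero-point energy brings us to a barrier in electronic energy with zero-point energy above the separated molecules at ωB97M-V/def2-TZVP//B3LYP-D3(BJ)/def2-SVP in the gas phase that comes to 4.5 kcal/mol. The enthalpy of activation is the heat taken up at constant pressure in going from the starting molecules to the saddle point, with vibrational energy included. The next entry is a barrier in enthalpy above the separated molecules at ωB97M-V/def2-TZVP//B3LYP-D3(BJ)/def2-SVP in the gas phase that comes to 4.2 kcal/mol. Free energy comes in as a barrier in free energy (harmonic, 1 atm) above the separated molecules at ωB97M-V/def2-TZVP//B3LYP-D3(BJ)/def2-SVP in the gas phase that comes to 17.7 kcal/mol. A different handling of the low modes gives a barrier in free energy (low modes after Grimme, 1 atm) above the separated molecules at ωB97M-V/def2-TZVP//B3LYP-D3(BJ)/def2-SVP in the gas phase that comes to 18.1 kcal/mol. The standard state has its say as well, with a barrier in free energy (harmonic, 1 M) above the separated molecules at ωB97M-V/def2-TZVP//B3LYP-D3(BJ)/def2-SVP in the gas phase that comes to 15.8 kcal/mol. Both changes at once give a barrier in free energy (low modes after Grimme, 1 M) above the separated molecules at ωB97M-V/def2-TZVP//B3LYP-D3(BJ)/def2-SVP in the gas phase that comes to 16.2 kcal/mol.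

Next, move the zero of the count. The two partners can form a complex, and that minimum stands at the reactant end of the path. The saddle point then carries a barrier in electronic energy above the complex of the two partners at ωB97M-V/def2-TZVP//B3LYP-D3(BJ)/def2-SVP in the gas phase that comes to 12.1 kcal/mol. On the free-energy side, that same zero gives a barrier in free energy (low modes after Grimme, 1 M) above the complex of the two partners at ωB97M-V/def2-TZVP//B3LYP-D3(BJ)/def2-SVP in the gas phase that comes to 13.3 kcal/mol.

Finally, where does the step lead? The path shows a reaction energy of -41.0 kcal/mol in electronic energy between the minima at the two ends of the path at ωB97M-V/def2-TZVP//B3LYP-D3(BJ)/def2-SVP in the gas phase. The geometry method gives a reaction energy of -28.7 kcal/mol in electronic energy between the minima at the two ends of the path at B3LYP-D3(BJ)/def2-SVP in the gas phase. The two sides show a reaction energy of -51.5 kcal/mol in electronic energy between the separate, relaxed molecules of the two sides at ωB97M-V/def2-TZVP//B3LYP-D3(BJ)/def2-SVP in the gas phase. The blind forecast of -52.0 kcal/mol for the reaction energy in electronic energy between the separate, relaxed molecules of the two sides at ωB97M-V/def2-TZVP//B3LYP-D3(BJ)/def2-SVP in the gas phase was 0.5 kcal/mol too low, which counts as a hit.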